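Start with what is drawn. In `CC[C@:6](C)([CH2:2][CH:1]=[CH2:7])[CH:3]=[CH2:9]` the carbon C6 carries four carbon groups: a methyl, an ethyl, the vinyl arm through C3 to C9, and the allyl arm through C2 and C1 to C7. Both alkenes end in a methylene group. In the product `CC/[C:6](C)=[CH:3]/[CH2:9][CH2:7][CH:1]=[CH2:2]` C6 has become an alkene carbon with methyl and ethyl still on it.

The bond changes can be read off directly. C2-C6 breaks and C7-C9 forms. C1-C2 rises to a double bond, and C6-C3 rises to a double bond as well. C7-C1 drops to a single bond, and C3-C9 drops to a single bond. The six reacting atoms form a ring of six at the saddle point, in a chair shape.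

From the structures alone, the forecaster reasoned that cutting the bond to a fully substituted C6 should be helped by its two alkyl groups. It reasoned that these would steady the partial radical character growing on C6, so the barrier should lie below that of the unsubstituted parent diene. For the energy balance, the forecaster argued that trading a monosubstituted alkene for a trisubstituted one should favour the product, and that losing the quaternary carbon should help too.

A word on bookkeeping: unless something else is named, an energy here is an electronic energy at ωB97M-V/def2-TZVP on geometries from B3LYP-D3(BJ)/def2-SVP in the gas phase, and a barrier is counted from the reactant at its lowest located minimum. For this chair saddle point the calculation gives a barrier of 37.1 kcal/mol in electronic energy above the reactant at its lowest located minimum at ωB97M-V/def2-TZVP//B3LYP-D3(BJ)/def2-SVP in the gas phase. The blind forecast of 30.0 kcal/mol for the barrier in electronic energy above the reactant at its lowest located minimum at ωB97M-V/def2-TZVP//B3LYP-D3(BJ)/def2-SVP in the gas phase was 7.1 kcal/mol too low. The balance between the two sides comes out as a reaction energy of -2.3 kcal/mol in electronic energy between the separate, relaxed molecules of the two sides at ωB97M-V/def2-TZVP//B3LYP-D3(BJ)/def2-SVP in the gas phase. On that quantity, the blind forecast of -6.0 kcal/mol for the reaction energy in electronic energy between the separate, relaxed molecules of the two sides at ωB97M-V/def2-TZVP//B3LYP-D3(BJ)/def2-SVP in the gas phase was 3.7 kcal/mol too low.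

Now the same saddle point in other kinds of energy. With vibrations at rest included one finds a barrier of 36.3 kcal/mol in electronic energy with zero-point energy above the reactant at its lowest located minimum at ωB97M-V/def2-TZVP//B3LYP-D3(BJ)/def2-SVP in the gas phase. Next comes a barrier of 35.7 kcal/mol in enthalpy above the reactant at its lowest located minimum at ωB97M-V/def2-TZVP//B3LYP-D3(BJ)/def2-SVP in the gas phase. The plain harmonic treatment yields a barrier of 37.6 kcal/mol in free energy (harmonic, 1 atm) above the reactant at its lowest located minimum at ωB97M-V/def2-TZVP//B3LYP-D3(BJ)/def2-SVP in the gas phase. The treatment of low modes after Grimme lets each vibration's entropy lie between that of a harmonic oscillator and that of a free rotor, closer to the rotor the softer the vibration, while zero-point energy and enthalpy stay harmonic. Handled that way, the step has a barrier of 37.1 kcal/mol in free energy (low modes after Grimme, 1 M) above the reactant at its lowest located minimum at ωB97M-V/def2-TZVP//B3LYP-D3(BJ)/def2-SVP in the gas phase.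

Last, the method on fixed structures: on the geometries optimised at B3LYP-D3(BJ)/def2-SVP, the saddle point's and those of the minima on both sides, the barrier in electronic energy above the reactant at its lowest located minimum in the gas phase comes to 30.2 kcal/mol at B3LYP-D3(BJ)/def2-SVP, 32.0 kcal/mol at B3LYP/6-31G(d), 34.6 kcal/mol at M06-2X/6-31G(d), 37.1 kcal/mol at ωB97X-D/6-311+G(d,p) and 37.1 kcal/mol at ωB97M-V/def2-TZVP.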